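Which bonds have to be made and broken in `C[C:9](=[CH2:1])[CH-:2][N+:6](C1CCCC1)=[CH2:3]>>C[C:9]1=[CH:2][N:6](C2CCCC2)[CH2:3][CH2:1]1`, and what does each side of that step look like?

The step drawn here, read from left to right, is a 1,5-electrocyclisation of a C-vinyl azomethine ylide.

One bond has to be made: C3-C1 forms, and it joins the two methylene ends of the reactant. No pair of bonded atoms comes apart anywhere in the drawing. What is lost on the reactant side is two double bonds: N6-C3 drops to a single bond, and C9-C1 drops to a single bond. On the product side C2-C9 rises to a double bond, where the reactant has a single bond between those atoms.

The reactant is one neutral molecule built on an open chain of five atoms, running C1, C9, C2, N6, C3. Its formal charges stand on two neighbouring atoms of that chain: the negative charge on C2, the positive charge on N6. A methyl group stands on C9, and a cyclopentyl group stands on N6. The product is again one molecule, and it carries no formal charge at all. Its skeleton is a five-membered ring with one nitrogen atom in it, a cyclic enamine.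

Both reaction energies are differences between the reactant and the product, each at its lowest located minimum, product side less reactant side; in this class one molecule becomes another; a single level serves throughout, B3LYP-D3(BJ)/def2-SVP in the gas phase, for geometries and harmonic frequencies too. In electronic energy the reaction energy is -38.5 kcal/mol, with zero-point energy -36.7 kcal/mol: this step's correction comes to +1.8 kcal/mol. With the count of molecules unchanged no vibration is won from free motion or lost to it; each vibration holds zero-point energy even at absolute zero, and the correction comes from how stiff the vibrations are on either side. Whatever the class, over 14,077 computed steps in which one molecule becomes another, the largest with 26 non-hydrogen atoms, the middle one of the corrections is 0.0 kcal/mol; four in five stay between -0.9 kcal/mol and +1.8 kcal/mol; where no class is known, nothing is added to the electronic reaction energy; keep a margin of 1.8 kcal/mol. Narrowed to this class (124 counted steps) the median correction is +2.1 kcal/mol and four in five fall between +1.8 kcal/mol and +2.5 kcal/mol; this step lies at the lower end of that range. On a further step of the class the estimate of the reaction energy with zero-point energy is its electronic reaction energy plus 2.1 kcal/mol, give or take 0.4 kcal/mol, that range's farthest reach from its median; such a margin covers the correction alone and says nothing of how accurate either reaction energy is. On this step the coarser rule adds nothing: -38.5 kcal/mol against -36.7 kcal/mol computed, 1.8 kcal/mol apart, inside the coarser rule's margin of 1.8 kcal/mol. With the class known, -38.5 kcal/mol plus 2.1 kcal/mol comes to -36.4 kcal/mol, which leaves 0.3 kcal/mol to the computed -36.7 kcal/mol, inside the class's margin of 0.4 kcal/mol; the nearer estimate is the class's.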